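Which bonds have to be made and which broken, atom by atom, in `O=[C:6]=[C:3](O)[CH2:7][CH:2]=O>>O=[C:6]([CH:2]=O)[C:3](O)=[CH2:7]`? What changes in this step is this: a carbon-carbon bond forms, a carbon-carbon bond breaks, a carbon-carbon single bond becomes a double bond and a carbon-carbon double bond becomes a single bond; the class of this step holds steps that start from one molecule, taken from two public data sets and computed anew, that share one pattern of such changes with it. Of a structure only the changing bonds, and which of them have an atom in common, decide on membership; 10 non-hydrogen atoms is the largest member's size.

By label: C6-C2 forms, C2-C7 breaks, C3-C7 rises to a double bond and C6-C3 drops to a single bond. The reactant is an open chain of four carbons, running C6, C3, C7, C2. C6 is the carbonyl carbon of a ketene: it is doubly bonded to its oxygen and to C3, and it carries no hydrogen. C3, the other ketene carbon, bears a hydroxyl group and is singly bonded to the methylene carbon C7. C7 has two hydrogens and is bonded to C2. C2 is an aldehyde carbon, with its own hydrogen and a doubly bonded oxygen, and C7 is its only carbon neighbour. The product has two new features: a ketone carbon C6 bonded directly to the aldehyde carbon C2, which puts two carbonyl groups on adjacent carbons, and an enol, with the hydroxyl-bearing C3 doubly bonded to C7, now a terminal methylene. At the saddle point the reacting atoms C2, C3, C6 and C7 form a ring of four atoms.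

One level throughout, B3LYP-D3(BJ)/def2-SVP, gas phase, geometries and harmonic frequencies included; in this class one molecule passes through the saddle point; each barrier is taken from the minimum at the reactant end of the path. Vibrations keep half a quantum each even at absolute zero: the zero-point energy; its change on the way to the saddle point goes into the barrier. A correction of -1.2 kcal/mol leads from this step's barrier of 50.9 kcal/mol in electronic energy to 49.7 kcal/mol with zero-point energy. 812 steps counted for the class: a median correction of -2.6 kcal/mol, four in five between -3.5 kcal/mol and -1.4 kcal/mol; this step's correction lies over that range. Taking 2.6 kcal/mol off the electronic barrier of each of these steps gave the one with zero-point energy to within 1.2 kcal/mol in at least four cases in five: the margin to keep. Checked on this step itself: 48.3 kcal/mol from the rule, 49.7 kcal/mol from the calculation, a distance of 1.4 kcal/mol, outside the margin.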